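Let us start with what sits where in `C[C@H:2]([C:4](CC#N)=[O:3])[Si:6](C)(C)C`. C2 carries a methyl group, a hydrogen and the trimethylsilyl group. C4 is the carbonyl carbon, with O3 as its oxygen, and its other substituent is the cyanomethyl group. The partner, `COC[C:4](=[O:3])[C@H:2](C)[Si:6](C)(C)C`, is drawn the same way, with a methoxymethyl group in that place on C4.

Now we draw the arrows for the cyanomethyl member: `C[C@H:2]([C:4](CC#N)=[O:3])[Si:6](C)(C)C>>C/[CH:2]=[C:4](\CC#N)[O:3][Si:6](C)(C)C`. Silicon travels from carbon to oxygen. The Si6-O3 bond forms and the Si6-C2 bond breaks, and C2-C4 rises to a double bond as C4-O3 drops to a single bond. The group we vary stands on a reacting atom, C4, and a methylene separates C4 from the cyano or methoxy end.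

What might such a remote change do? The forecaster pictured an enolate-like fragment over C2, C4 and O3 at the transition state. The forecaster reasoned that the cyano group would withdraw electron density through the methylene and stabilise the partial negative charge on that fragment. The forecaster argued that the methoxy group would withdraw less and would give the charged transition state a smaller stabilisation. Each effect would have to pass through one saturated carbon and would be attenuated on the way. The forecaster expected the cyanomethyl member to have the lower barrier and guessed a figure for the gap.

What follows is electronic energy at ωB97M-V/def2-TZVP on geometries from B3LYP-D3(BJ)/def2-SVP in the gas phase wherever nothing else is named, with each barrier counted from the reactant at its lowest located minimum. The blind forecast that the cyanomethyl member would have the lower barrier does not hold: the barrier in electronic energy above the reactant at its lowest located minimum at ωB97M-V/def2-TZVP//B3LYP-D3(BJ)/def2-SVP in the gas phase for the cyanomethyl member, 31.9 kcal/mol, is higher than that for the methoxymethyl member, 30.1 kcal/mol. On the size of the gap, the blind forecast of 1.5 kcal/mol for the gap by which the cyanomethyl member would lie below the other, both barriers taken in electronic energy above the reactant at its lowest located minimum at ωB97M-V/def2-TZVP//B3LYP-D3(BJ)/def2-SVP in the gas phase, came out 3.3 kcal/mol too large. Going from one member to the other, the barrier in electronic energy above the reactant at its lowest located minimum at ωB97M-V/def2-TZVP//B3LYP-D3(BJ)/def2-SVP in the gas phase of the methoxymethyl member lies 1.8 kcal/mol below that of the cyanomethyl member.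

Now we go to the two saddle points and put our questions to each in turn. The bond orders are of Wiberg's kind, in the IAO basis and the charges are IAO charges, at B3LYP-D3(BJ)/def2-SVP. We begin with the two bonds at silicon, Si6-O3 and Si6-C2, and then look at the atoms Si6, C2 and O3 in both members. The two members are about the same in the mean share of their change in bond order that the two forming and breaking bonds have made, the charge on Si6, the charge on C2 and the charge on O3, all at the transition state.

Next we ask how evenly the bonds change in each member. The synchronicity at the transition state of the cyanomethyl member, 0.89, is smaller than that at the transition state of the methoxymethyl member, 0.95. Where on the path does each saddle point sit? The transition state is central in both members. And where does the step end? The reaction energy in electronic energy between the separate, relaxed molecules of the two sides at ωB97M-V/def2-TZVP//B3LYP-D3(BJ)/def2-SVP in the gas phase for the cyanomethyl member, -11.0 kcal/mol, and that for the methoxymethyl member, -10.3 kcal/mol, are about the same.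

We come back to the two barriers for one final look: the barrier in electronic energy above the reactant at its lowest located minimum at B3LYP-D3(BJ)/def2-SVP in the gas phase for the methoxymethyl member, 33.5 kcal/mol, is lower than that for the cyanomethyl member, 34.9 kcal/mol.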